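Look with me at the reactant, `CS(=O)(=O)[CH-:1][N+:3](C)(C)[CH2:6][CH:5]=[CH2:4]`, and read what stands around the reacting atoms. C1 is drawn with a negative formal charge; on one side it carries a methylsulfonyl group, on the other it is bonded to N3. N3 is drawn with a positive formal charge and bears two methyl groups and the methylene carbon C6. C6 is the start of an allyl chain, joined to C5, and C5 is drawn with a double bond to the terminal methylene C4.

Now the product, `CS(=O)(=O)[C@H:1]([CH2:4][CH:5]=[CH2:6])[N:3](C)C`. What has changed? C1 is joined to C4, and N3 is a neutral dimethylamino group that still sits on C1. In bonds: C4-C1 forms and C6-N3 breaks. Within the allyl chain, C4-C5 drops to a single bond and C5-C6 rises to a double bond. The chain has been turned end for end, and both formal charges are gone from the drawing.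

How was the saddle point for this step located? It was optimised, along with the minima on both sides of it, at B3LYP-D3(BJ)/def2-SVP, and each of the other levels you will meet is a single point on those structures. Before any energy, take down the convention: the level is B3LYP-D3(BJ)/def2-SVP in the gas phase and the energies are given in electronic energy, unless something else is named; a barrier is counted from the reactant at its lowest located minimum.

That leaves you with three questions. What does the barrier do when you go to the other basis set and leave out the dispersion term? What does it do with the triple-zeta basis set? What does it do with the other functional name in front of the same basis set?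

Take the shifts in that order. For the first change, set against B3LYP-D3(BJ)/def2-SVP, B3LYP/6-31G(d)//B3LYP-D3(BJ)/def2-SVP moves the barrier, counted from the reactant at its lowest located minimum, by 1.0 kcal/mol, which counts as about the same, both in electronic energy in the gas phase. For the second, set against B3LYP-D3(BJ)/def2-SVP, B3LYP-D3(BJ)/def2-TZVP//B3LYP-D3(BJ)/def2-SVP moves the barrier, counted from the reactant at its lowest located minimum, by 0.6 kcal/mol, which counts as about the same, both in electronic energy in the gas phase. For the third, set against B3LYP-D3(BJ)/def2-SVP, PBE0-D3(BJ)/def2-SVP//B3LYP-D3(BJ)/def2-SVP raises the barrier, counted from the reactant at its lowest located minimum, by 1.4 kcal/mol, both in electronic energy in the gas phase.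

How high is the barrier itself at each level? With the levels in the same order, keeping the structures of the saddle point and of the minima on both sides as B3LYP-D3(BJ)/def2-SVP gave them, the barrier in electronic energy above the reactant at its lowest located minimum in the gas phase is 10.5 kcal/mol at B3LYP-D3(BJ)/def2-SVP, 11.5 kcal/mol at B3LYP/6-31G(d), 9.8 kcal/mol at B3LYP-D3(BJ)/def2-TZVP and 11.9 kcal/mol at PBE0-D3(BJ)/def2-SVP.

And where does the step end up in energy? At the geometry's own level the calculation finds a reaction energy in electronic energy between the separate, relaxed molecules of the two sides at B3LYP-D3(BJ)/def2-SVP in the gas phase that comes to -47.4 kcal/mol. The first single point has a reaction energy in electronic energy between the separate, relaxed molecules of the two sides at B3LYP/6-31G(d)//B3LYP-D3(BJ)/def2-SVP in the gas phase that comes to -48.2 kcal/mol. Next you get a reaction energy in electronic energy between the separate, relaxed molecules of the two sides at B3LYP-D3(BJ)/def2-TZVP//B3LYP-D3(BJ)/def2-SVP in the gas phase that comes to -44.4 kcal/mol. The fourth level yields a reaction energy in electronic energy between the separate, relaxed molecules of the two sides at PBE0-D3(BJ)/def2-SVP//B3LYP-D3(BJ)/def2-SVP in the gas phase that comes to -47.8 kcal/mol.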